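The forecaster could see the drawn structures and the bonds that change. It could see no energy, no length and no bond order of the calculation.

What was there to look at? The reaction as drawn is `O=[c:1]1[o:2][c:4](-c2ccc(C(F)(F)F)cc2)[n:3][n:5]1C1CC1>>O=[C:1]=[O:2].FC(F)(F)c1ccc([C:4]#[N+:3][N-:5]C2CC2)cc1`.

As drawn, from left to right, this step is a loss of carbon dioxide from a 1,3,4-oxadiazol-2(3H)-one to a nitrile imine.

The reactant holds a five-membered ring with an aryl group, which bears a trifluoromethyl group, and a cyclopropyl group as substituents. C1 is bonded to O2, to N5 and to the exocyclic oxygen. C4 is bonded to O2, to N3 and to the aryl group, and N3 is bonded to N5, which bears the cyclopropyl group. Two ring bonds break as drawn, C4-O2 and N5-C1, and no new bond forms. C1 and O2 leave with the exocyclic oxygen as carbon dioxide. C4, N3 and N5 stay joined in a chain, drawn with a triple bond between C4 and N3, a formal positive charge on N3 and a formal negative charge on N5.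

How high should the climb be? The forecaster reasoned that the step would run electronically uphill because a ring would be given up for a dipolar cumulene. It inferred a figure for the barrier from that sacrifice.

Which ring bond should stretch more? The forecaster judged C4-O2 to be the weaker bond because the lone pair on N3 would push toward C4 and the aryl ring would support the developing nitrilium-like carbon. It expected the amide-like N5-C1 to stretch less at the saddle point. The forecaster pictured a separate length for each of the two bonds.

Where on the path should the saddle point lie? The forecaster concluded that the transition state would be late because the step would run uphill.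

Now the climb itself. The level is ωB97X-D/def2-TZVP//B3LYP-D3(BJ)/def2-SVP in the gas phase, the energies are given in electronic energy and a barrier is counted from the reactant at its lowest located minimum, unless something else is named. Keeping the structures of the saddle point and of the minima on both sides as B3LYP-D3(BJ)/def2-SVP gave them, the barrier in electronic energy above the reactant at its lowest located minimum in the gas phase is 55.7 kcal/mol at B3LYP-D3(BJ)/def2-SVP, 61.3 kcal/mol at M06-2X/def2-TZVP, 61.9 kcal/mol at PBE0-D3(BJ)/def2-SVP, 60.6 kcal/mol at PBE0-D3(BJ)/def2-TZVP and 61.3 kcal/mol at ωB97X-D/def2-TZVP. The blind forecast of 40.0 kcal/mol for the barrier in electronic energy above the reactant at its lowest located minimum at ωB97X-D/def2-TZVP//B3LYP-D3(BJ)/def2-SVP in the gas phase proved 21.3 kcal/mol too low.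

The whole step comes to a 47.5 kcal/mol reaction energy at ωB97X-D/def2-TZVP//B3LYP-D3(BJ)/def2-SVP in the gas phase, in electronic energy, between the separate, relaxed molecules of the two sides.

How far do the two ring bonds stretch? The optimised structures take the first from C4-O2 at 1.36 Å at the reactant end of the path to C4-O2 at 2.45 Å at the transition state. The forecast of 2.05 Å for C4-O2 proved 0.40 Å too short.

The second runs from N5-C1 at 1.38 Å at the reactant end of the path to N5-C1 at 1.69 Å at the transition state. The forecast of 1.75 Å for N5-C1 proved 0.06 Å too long, which counts as a hit.

What remains is the electronic look of the saddle point. The charges are IAO charges and the bond orders are of Wiberg's kind, in the IAO basis, at B3LYP-D3(BJ)/def2-SVP. The two breaking bonds show a bond order of 0.12 for C4-O2 at the transition state and a bond order of 0.58 for N5-C1. Elsewhere in the ring the structure has a bond order of 2.17 for C4-N3, a bond order of 1.59 for C1-O2 and a bond order of 1.29 for N3-N5. The atom O2 goes from O2 with a charge of -0.31 e at the reactant end of the path to O2 with a charge of -0.52 e at the transition state.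

Set against the two ends of the path, C4-O2 stands at 88% of its change in bond order, and N5-C1 stands at 49% of its change in bond order. Along the path C4-O2 changes before N5-C1, and along the path the bonds change in one stage. On average the two breaking bonds stand at 69% of their change in bond order at the transition state. The blind forecast that the transition state would be late holds: the saddle point is late.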